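Question: for the rearrangement `CC(C)O/[CH:3]=[CH:9]\[CH2:6][O:5][CH:2]=[CH2:8]>>CC(C)O[C@H:3]([CH2:8][CH:2]=[O:5])[CH:9]=[CH2:6]`, say where along the path the bonds change, in which order, and how high the barrier is.

Start with what the drawn structures show. The reactant `CC(C)O/[CH:3]=[CH:9]\[CH2:6][O:5][CH:2]=[CH2:8]` is a chain of six reacting atoms: C8, C2, O5, C6, C9 and C3. C8 is an unsubstituted methylene end, joined by a double bond to C2, and C2 is bonded to the ether oxygen O5. O5 carries the methylene carbon C6, which is attached to C9, and C9 is joined by a double bond to C3. C3 bears the isopropoxy group, so there is an oxygen substituent directly on one of the two carbons that have to meet. In the product `CC(C)O[C@H:3]([CH2:8][CH:2]=[O:5])[CH:9]=[CH2:6]` that same C3 has four single bonds and is a stereocentre, O5 belongs to an aldehyde, and C6 is a terminal alkene carbon.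

The list of changes can be read from these two drawings. C8-C3 forms. O5-C6 breaks. C2-O5 rises to a double bond and so does C6-C9. C8-C2 drops to a single bond, as does C9-C3. The reacting atoms form a ring of six atoms at the transition state, and the calculation finds it as a chair.

Three things are open. Do the making of the carbon-carbon bond and the breaking of the carbon-oxygen bond keep pace, or does one run in front? Where on the path does the transition state lie? How high is the barrier?

Two conventions are needed for the walk along the path. For the energies, what follows is electronic energy at B3LYP-D3(BJ)/def2-SVP in the gas phase wherever nothing else is named, with each barrier counted from the minimum at the reactant end of the path. For the bonds, by bond order is meant the Wiberg bond order in the IAO basis.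

On the reactant side of the summit, the two things to look at are the gap between the carbon ends and the state of the ether link to the allyl carbon: at 27% of the stretch of the path in which the bonds change the electronic energy at B3LYP-D3(BJ)/def2-SVP in the gas phase is 23.9 kcal/mol above the minimum at the reactant end of the path, with C8-C3 at 2.59 Å (bond order 0.14), O5-C6 at 1.87 Å (0.53).

The location of the summit is computed next: the transition state comes at 40% of the stretch of the path in which the bonds change. The height there is a barrier in electronic energy above the minimum at the reactant end of the path at B3LYP-D3(BJ)/def2-SVP in the gas phase that comes to 25.7 kcal/mol. A single-point energy on the same geometries gives a barrier in electronic energy above the minimum at the reactant end of the path at ωB97M-V/def2-TZVP//B3LYP-D3(BJ)/def2-SVP in the gas phase that comes to 31.3 kcal/mol.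

Beyond the summit, the same two distances are worth reading again close to the product end, where the aldehyde oxygen and the new terminal alkene carbon have separated: at 96% of the stretch of the path in which the bonds change the electronic energy at B3LYP-D3(BJ)/def2-SVP in the gas phase is 0.5 kcal/mol above the minimum at the reactant end of the path, with C8-C3 at 1.69 Å (bond order 0.87), O5-C6 at 2.53 Å (0.03).

That leaves the question of sequence, and the computed bond orders settle it: along the path C8-C3 lags behind O5-C6.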